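`CC(N)C[C:4](=O)[C:2](C)=[O:6]`

With C4-O6 to be made and C4-C2 to be broken, how high is the barrier of the step `CC(N)C[C:4](=O)[C:2](C)=[O:6]>>CC(N)C[C:4](=O)/[O+:6]=[C-:2]/C`? The bonds that change in this step: a carbon-oxygen bond forms and a carbon-carbon bond breaks; the members of its class, steps that start from one molecule, drawn from two public data sets and recomputed here, share this pattern. Membership goes by the changing bonds and by which of them share an atom, not by what else the molecule bears; the largest member has 9 non-hydrogen atoms. The reactant is an open-chain amino diketone, free of formal charges as drawn, with two ketone carbonyl groups on neighbouring carbons. C2 is one of these carbonyl carbons: it carries a methyl group, its double bond to O6 and the single bond to C4. C4 is the other: it carries its own carbonyl oxygen, which bears no label, and a methylene group. That methylene group leads on to a carbon bearing a primary amino group and a second methyl group. In the step O6, already bound to C2, forms a new bond to C4, and C4-C2 breaks. At the saddle point C2, C4 and O6 form a ring of three atoms. In the product O6 links C2 and C4 and carries a formal positive charge. C2 carries a formal negative charge and has the methyl group and O6 as its two neighbours, and C4 now bears O6 in place of C2. Counted from the minimum at the reactant end of the path: electronic energies, gas phase, geometries from B3LYP-D3(BJ)/def2-SVP throughout. This step's barrier reads 65.8 kcal/mol at B3LYP/def2-SVP and 66.2 kcal/mol at B3LYP-D3(BJ)/def2-SVP, a move by +0.4 kcal/mol. The class's own record, 46 steps computed alike: a median move of +0.4 kcal/mol, eight of ten from -0.1 kcal/mol to +0.8 kcal/mol: this step lies inside that span. A small median move, +0.4 kcal/mol: the allowance is what to mind; the barrier at B3LYP-D3(BJ)/def2-SVP of a next step computed alike is estimated by its barrier at B3LYP/def2-SVP with the class's median added, give or take 0.5 kcal/mol: the sum lay that near in eight of ten or more of the steps counted. With nothing added this step's barriers at B3LYP/def2-SVP and at B3LYP-D3(BJ)/def2-SVP lie 0.4 kcal/mol apart; adding the median gives 66.2 kcal/mol and leaves 0.0 kcal/mol: within the allowance. This step is itself among the 46 steps counted.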